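A forecaster working blind could see the drawn structures, the list of bonds that change, the level and the medium, and none of the calculated numbers. Everything it had on the molecules came from the drawing. That drawing is `O=[c:9]1[o:7][n:3][c:4](-[c:2]2ccc(Oc3ccccc3)nc2)[o:5]1>>O=[C:9]=[O:7].c1ccc(Oc2cc[c:2]([N:3]=[C:4]=[O:5])cn2)cc1`. The step drawn here, read from left to right, is a loss of carbon dioxide from a dioxazolone to an isocyanate (the Lossen type).

Reading the left side, the five-membered ring runs C9, O7, N3, C4, O5 and back to C9. C9 carries an oxygen outside the ring, and C4 carries the pyridine ring through C2. That pyridine ring bears a phenoxy group. Four bonds are drawn as changing: N3-O7, C9-O5 and C2-C4 break, and C2-N3 forms. So the pyridine ring moves from C4 to N3, and C9 leaves with its two remaining oxygens as carbon dioxide.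

The forecaster reasoned that the nitrogen-oxygen bond would be the weakest link and should lead the motion. It expected the shift of the pyridine ring to trail. The forecaster argued that all four changes would have to be coordinated, and that the nitrogen-oxygen bond would have to be largely broken before the others could respond. The forecaster inferred its figure for the barrier from that demand. C9-O5 should be clearly stretched as carbon dioxide begins to leave. C2-C4 should be only moderately stretched, because the shift was expected to trail. The forecaster judged the transition state to be central, with the leading bond far along and the other changes partway.

Now for the calculation. What follows is electronic energy at B3LYP-D3(BJ)/def2-SVP in the gas phase wherever nothing else is named, with each barrier counted from the minimum at the reactant end of the path. The calculation gives a 41.0 kcal/mol barrier in electronic energy above the minimum at the reactant end of the path at B3LYP-D3(BJ)/def2-SVP in the gas phase. The blind forecast of 32.0 kcal/mol for the barrier in electronic energy above the minimum at the reactant end of the path at B3LYP-D3(BJ)/def2-SVP in the gas phase was 9.0 kcal/mol too low. The whole step comes with a reaction energy of -45.2 kcal/mol in electronic energy between the minima at the two ends of the path at B3LYP-D3(BJ)/def2-SVP in the gas phase.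

Next comes the bond that ties the pyridine ring to C4. Along the path the structure goes from a C2-C4 distance of 1.45 Å at the reactant end of the path to a C2-C4 distance of 1.52 Å at the transition state. The forecast of 1.65 Å for C2-C4 was 0.13 Å too long, which counts as a hit. On the ring oxygen side, the optimised structures have a C9-O5 distance of 1.38 Å at the reactant end of the path and then a C9-O5 distance of 2.09 Å at the transition state. The forecast of 1.75 Å for C9-O5 was 0.34 Å too short. For the nitrogen-oxygen bond they have an N3-O7 distance of 1.41 Å at the reactant end of the path and then an N3-O7 distance of 1.94 Å at the transition state. The new bond to nitrogen stands at a C2-N3 distance of 2.13 Å and ends at a C2-N3 distance of 1.39 Å at the product end of the path.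

The bond orders are of Wiberg's kind, in the IAO basis and the charges are IAO charges. The two bonds to the departing carbon dioxide show a bond order of 0.35 for N3-O7 at the transition state and a bond order of 0.22 for C9-O5. The bond to the pyridine ring shows a bond order of 0.87 for C2-C4, and the new one to nitrogen shows a bond order of 0.18 for C2-N3. Two further carbon-oxygen bonds show a bond order of 1.49 for C4-O5 and a bond order of 1.66 for O7-C9. The ring oxygens can be read the same way. O5 goes from a charge of -0.30 e on O5 at the reactant end of the path to a charge of -0.46 e on O5 at the transition state. O7 goes from a charge of -0.21 e on O7 at the reactant end of the path to a charge of -0.31 e on O7 at the transition state.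

How far has each bond come? N3-O7 stands at 65% of its change in bond order, and C9-O5 stands at 78% of its change in bond order. By this measure the forecast that the nitrogen-oxygen bond would lead does not hold, as C9-O5 is further along at the transition state. C2-C4 stands at 19% of its change in bond order, and C2-N3 stands at 16% of its change in bond order. On average the four forming and breaking bonds stand at 45% of their change in bond order. As for the sequence, along the path N3-O7 changes before C2-N3, and along the path C9-O5 changes before C2-N3. Along the path the bonds change in one stage. The same structure has a synchronicity of 0.60 at the transition state. The blind forecast that the transition state would be central holds: the transition state is central.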